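Start at the reactant end of the path, where every bond is still as drawn on the left of this scheme: `C[S:6]C.Cc1ccc([CH2:8][F:7])cc1>>Cc1ccc([CH2:8][S+:6](C)C)cc1.[F-:7]`. On the left stand two neutral molecules. One is a sulfide, in which S6 carries two methyl groups. The other is built on a six-membered ring with a group on each of two opposite ring carbons. One of those groups is a plain methyl group. The other is the methylene carbon C8, which carries F7 and two hydrogens. On the right, S6 carries three carbon groups and a formal positive charge, and F7 stands alone as fluoride with a formal negative charge. The ring and its methyl group are untouched from left to right, and so are the two methyl groups on S6. Two bonds change: S6-C8 forms and C8-F7 breaks. Every other bond in the drawing stays as it is.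

As drawn, from left to right, this step is a bimolecular alkylation of a sulfide by an alkyl halide to a sulfonium salt.

A chemist planning this step wants three plain things from the calculation: a place on the path, a height, and a comparison of the two ends. Those answers come one at a time, walking from the reactant end toward the product end. For all the numbers, energies are given in electronic energy at B3LYP-D3(BJ)/ma-def2-SVP (with p functions on hydrogen) in a conductor-like polarizable continuum model of acetonitrile, unless something else is named, and a barrier is counted from the complex of the two partners; the geometries were optimised in that medium too. For the two changing bonds, charges are IAO charges and bond orders are Wiberg bond orders in the IAO basis. The path runs in one stage.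

Look at C8, the one carbon that sits in both changing bonds. 50% into the stretch of the path in which the bonds change, the electronic energy at B3LYP-D3(BJ)/ma-def2-SVP (with p functions on hydrogen) in a conductor-like polarizable continuum model of acetonitrile stands at 23.5 kcal/mol above the complex of the two partners; S6-C8 is 2.50 Å long (bond order 0.35), C8-F7 is 2.07 Å long (0.28).

Where does the transition state lie? The transition state lies at 58% of the stretch of the path in which the bonds change. How far have the bond changes come there? Judged by how far the bond changes have come, the transition state is late. How high is the barrier? The calculation gives a barrier in electronic energy above the complex of the two partners at B3LYP-D3(BJ)/ma-def2-SVP (with p functions on hydrogen) in a conductor-like polarizable continuum model of acetonitrile that comes to 23.9 kcal/mol. Right beside it stands a barrier in electronic energy above the complex of the two partners at ωB97M-V/def2-TZVP//B3LYP-D3(BJ)/ma-def2-SVP (with p functions on hydrogen) in a conductor-like polarizable continuum model of acetonitrile that comes to 34.7 kcal/mol.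

Back on the path, go on to S6 and F7, each seen from C8. 100% into the stretch of the path in which the bonds change, the electronic energy at B3LYP-D3(BJ)/ma-def2-SVP (with p functions on hydrogen) in a conductor-like polarizable continuum model of acetonitrile stands at 16.6 kcal/mol above the complex of the two partners; S6-C8 is 1.99 Å long (bond order 0.83), C8-F7 is 2.57 Å long (0.04). The point at 100% of that stretch is not the path's end: its energy stands 9.2 kcal/mol above the minimum at the product end of the path. The step carries a 7.4 kcal/mol reaction energy in electronic energy between the minima at the two ends of the path at B3LYP-D3(BJ)/ma-def2-SVP (with p functions on hydrogen) in a conductor-like polarizable continuum model of acetonitrile.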